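`[Cu:5]<-1(<-[CH2:4]=[CH:2]1Cc1cc2CN(COc2c(OC)c1)Cc1occc1)(<-[C:1]1N(C=CN1c1c(C)cccc1C)c1c(C)cccc1C)[B:3]1OCCO1`

Some things stay the same on both sides of the step. The carbene stays on copper. Both xylyl rings stay on its nitrogens. The boron ring with its two oxygens stays whole. The chain on C2 stays untouched, with its fused ring system and its furan ring. That leaves me the core of the step.

`[Cu:5]<-1(<-[CH2:4]=[CH:2]1Cc1cc2CN(COc2c(OC)c1)Cc1occc1)(<-[C:1]1N(C=CN1c1c(C)cccc1C)c1c(C)cccc1C)[B:3]1OCCO1>>[Cu:5]([C@@H:2](Cc1cc2c(c(OC)c1)OCN(C2)Cc1occc1)[CH2:4][B:3]1OCCO1)<-[C:1]1N(C=CN1c1c(C)cccc1C)c1c(cccc1C)C`

I read the metal first. In the starting complex Cu5 bears a dixylyl imidazolylidene carbene and a boryl group. The alkene C2-C4 is held side-on on Cu5 too. C4 is its bare end, and C2 carries the chain. The drawing shows an insertion of an alkene into a copper-boron bond that leaves copper on the inner carbon. As drawn, C4-B3 forms while Cu5-B3 and Cu5-C4 break. The end structure is drawn with a set configuration at C2. The direction of addition was set by the drawing and not chosen by the calculation, and the direction with Cu5 on C4 is not covered here. A neural network potential named OrbMol v2 produced both energies and geometries; OrbMol v2 aims to copy ωB97M-V/def2-TZVPD, and a small network taught at this level on similar steps corrected both geometries and energies. All three points were treated as singlets. No other reactive group of the molecule was examined. The forecast gets its turn here.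

The forecaster was given the structures, the type of step, the method and a remark on the start, and no number. The forecaster reasoned that the boryl was a very strong donor opposite the carbene, and that its empty boron orbital, only partly filled by the ring oxygens, could accept electron density from the held alkene. It judged that the compact, fairly electrophilic glycol boryl favoured an early, easy migration. It expected a moderate rather than tiny barrier, as the terminal, unactivated alkene carried only an alkyl-type benzylic chain on C2 and gained no aryl help for the developing carbon-copper bond. It judged the steric penalty small, with boron going to the unhindered C4 and copper staying on the inner carbon, although a secondary alkyl on copper was slightly less favoured than a primary one. It treated the ring groups on the chain as spectators that at most added weak dispersion contacts. It reasoned that the step was clearly downhill, trading a weak side-on hold and a copper-boron bond for a strong carbon-boron bond and a copper-carbon bond, with a linear geometry at copper as a further gain. It expected an early to intermediate saddle point, with Cu5-B3 stretched only modestly.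

Here is what the calculation gave. I take the contacts first, starting at boron. Cu5-B3 passes from 2.05 Å before the step to 2.07 Å in the transition state. Before the step Cu5-C4 is 2.07 Å, at the saddle point 2.00 Å, after the step 2.89 Å. Cu5-C2 moves from 2.14 Å before the step to 2.00 Å at the saddle point and to 1.95 Å after the step. C2-C4 is 1.37 Å before the step, 1.49 Å at the saddle point and 1.54 Å after the step. Cu5-C1 is 1.97 Å before the step, 1.89 Å at the saddle and 1.92 Å after the step. I turn to the new bond. C4-B3 is 1.56 Å after the step. No length is given for C4-B3 at the transition state, where the method is less certain.

What does the climb cost? Gas-phase electronic energy is meant, counted from the starting minimum. I read a climb of 17.8 kcal/mol to the saddle point. The barrier belongs to a single starting conformer. Zero-point energy is left out of the electronic energies. Counted from the start, the final form is 15.1 kcal/mol lower.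

I hold the forecast against all this, one item at a time. For the barrier the forecast stood at 12.0 kcal/mol, 5.8 kcal/mol too low. The guess for the end minus the start, -24.0 kcal/mol, lay 8.9 kcal/mol too low. The guess of 2.13 Å for Cu5-B3 in the transition state lay 0.06 Å too long.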